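`[c:6]1([c:5]([cH:9]ccc1)-[c:2]1[c:1]([CH3:4])cc(N[C@@H]2N(CCC2)CC)n[n:8]1)[OH:7]`

I start with the rings. A pyridazine sits in the middle, its nitrogens side by side. A phenol ring hangs off it through the single bond C2-C5. From the far side of the pyridazine, an amino link runs to a pyrrolidine, and that ring carries an ethyl group on its nitrogen. Here it is: `[c:6]1([c:5]([cH:9]ccc1)-[c:2]1[c:1]([CH3:4])cc(N[C@@H]2N(CCC2)CC)n[n:8]1)[OH:7]`

I draw start and end alike, and I mark C2-C5 as the moving part. No bond forms or breaks: this is a rotation about the bond between two aromatic rings, by way of the flat form. The pyrrolidine arm sits far from this axis, and I set it aside for now. The neural network potential OrbMol v2 provided both geometries and energies. With that settled, I look at the atoms around the axis. Of the four atoms beside the axis, N8 is bare, C1 bears a methyl group, C9 bears a hydrogen and C6 bears a hydroxy group Each ring has two edges, and the rings can pair them in two ways. I follow one pairing. Going through the plane brings C1 past C9 and N8 past C6 I keep track of three hydrogens: H4 on the methyl group, H9 on C9, and H7 on the hydroxy oxygen.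

The drawing leaves things open, and I put them as questions. How far do the rings sit out of line at the start? Which contacts get tight as they pass through the plane? Does the axis bond stretch on the way up? Does the angle at C5 open? What does the climb cost, and do the two ends sit level?

The potential stands in for ωB97M-V with def2-TZVPD. First I take the shape at the three points. At the outset the twist about C2-C5 is about 35°, at the top 0°, at the finish about 35° The torsion C1-C2-C5-C6 measures 180° at the top Now I check the edges. On the edge where C1 faces C9, the closest contact at the top is H4···H9 at 1.99 Å On the edge where N8 faces C6, the closest contact at the top is N8···H7 at 1.63 Å Then I check the axis itself and the angle at C5. C2-C5 goes from 1.48 Å at the outset to 1.49 Å at the top and to 1.48 Å at the finish The angle C2-C5-C9 is 121° at the outset, 123° at the top and 121° at the finish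

Then I turn to the energies. Gas-phase electronic energy is meant, counted from the first minimum, if nothing else is said. I read off a 2.5 kcal/mol barrier in electronic energy. One initial conformer underlies the barrier. I add the thermal view and note 3.3 kcal/mol as the free energy of activation at 298 K (low modes after Grimme). Now I compare the two ends. The end minus the start comes to 0.1 kcal/mol in electronic energy, and the two count as level The free energy of the step at 298 K comes to -0.2 kcal/mol That leaves the other pairing. The passage with C1 facing C6 was not computed.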